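`CCC(C)=[C:1]=[O:2].O=[C:9]=[CH:6]Br`

Let us start at the board with the two molecules as drawn. In the left-hand ketene, C1 is doubly bonded to O2 and to a carbon that carries a methyl group and an ethyl group. In the right-hand ketene, C9 holds a doubly bonded oxygen of its own, and its neighbour C6 carries a bromine and a hydrogen. We write the reaction out: `CCC(C)=[C:1]=[O:2].O=[C:9]=[CH:6]Br>>CC/C(C)=[C:1]1\[O:2][C:9](=O)[C@H:6]1Br`.

The step drawn here, read from left to right, is a [2+2] cycloaddition of two ketenes to a 4-alkylidene beta-lactone (the diketene type).

Reading across the arrow, two bonds form, C6-C1 and C9-O2. C6-C9 drops to a single bond, and C1-O2 drops to a single bond. The product has a four-membered ring that contains one oxygen. The bromine stays on C6, and the carbon with the methyl and the ethyl group stays doubly bonded to C1, now outside the ring.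

That leaves some questions for the board. How high is the saddle point between these two ends? Above what do we count it? And how far does the number move when the method or the surroundings change?

Before any number, we fix what we count. Unless something else is named, an energy here is an electronic energy at ωB97M-V/def2-TZVP on geometries from B3LYP-D3(BJ)/def2-SVP in the gas phase, and a barrier is counted from the separated molecules. On that footing the calculation gives a barrier of 20.5 kcal/mol in electronic energy above the separated molecules at ωB97M-V/def2-TZVP//B3LYP-D3(BJ)/def2-SVP in the gas phase.

Now the starting point. The same saddle point carries a barrier of 24.8 kcal/mol in electronic energy above the complex of the two partners at ωB97M-V/def2-TZVP//B3LYP-D3(BJ)/def2-SVP in the gas phase. How far apart do the two zeros lie? Counted from the complex of the two partners the barrier in electronic energy at B3LYP-D3(BJ)/def2-SVP in the gas phase is 6.8 kcal/mol higher than counted from the separated molecules. Keep basis-set superposition in mind: with a double-zeta basis, partners that sit close use each other's basis functions, so the complex and the saddle point both come out a few kcal/mol too low relative to the separated molecules.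

Now we hold every structure fixed and change the method alone. What does each method give for this saddle point? With the saddle point and the minima on both sides kept as optimised at B3LYP-D3(BJ)/def2-SVP, the barrier in electronic energy above the separated molecules in the gas phase comes to 18.0 kcal/mol at B3LYP-D3(BJ)/def2-SVP, 15.5 kcal/mol at B3LYP-D3(BJ)/6-31G(d), 22.4 kcal/mol at M06-2X/def2-TZVP, 16.8 kcal/mol at PBE0-D3(BJ)/def2-TZVP and 20.5 kcal/mol at ωB97M-V/def2-TZVP. How far does each one stand from the method that built the geometries? In electronic energy in the gas phase, the change from B3LYP-D3(BJ)/def2-SVP to B3LYP-D3(BJ)/6-31G(d)//B3LYP-D3(BJ)/def2-SVP lowers the barrier, counted from the separated molecules, by 2.5 kcal/mol. Next, in electronic energy in the gas phase, the change from B3LYP-D3(BJ)/def2-SVP to M06-2X/def2-TZVP//B3LYP-D3(BJ)/def2-SVP raises the barrier, counted from the separated molecules, by 4.4 kcal/mol. Then, in electronic energy in the gas phase, the change from B3LYP-D3(BJ)/def2-SVP to PBE0-D3(BJ)/def2-TZVP//B3LYP-D3(BJ)/def2-SVP lowers the barrier, counted from the separated molecules, by 1.2 kcal/mol.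

Last come the surroundings. Does a continuum around the molecules move the barrier? Going from the gas phase to a conductor-like polarizable continuum model of acetonitrile at B3LYP-D3(BJ)/def2-SVP, in electronic energy, moves the barrier, counted from the separated molecules, by 0.3 kcal/mol, which counts as about the same. Next, going from the gas phase to the SMD (solvation model based on density) continuum model of acetonitrile at B3LYP-D3(BJ)/def2-SVP, in electronic energy, moves the barrier, counted from the separated molecules, by 0.1 kcal/mol, which counts as about the same. Then, going from the gas phase to a conductor-like polarizable continuum model of toluene at B3LYP-D3(BJ)/def2-SVP, in electronic energy, moves the barrier, counted from the separated molecules, by 0.2 kcal/mol, which counts as about the same. And lastly, going from the gas phase to the SMD (solvation model based on density) continuum model of toluene at B3LYP-D3(BJ)/def2-SVP, in electronic energy, moves the barrier, counted from the separated molecules, by 0.3 kcal/mol, which counts as about the same.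

Where does the step lead? It ends at the product with the four-membered ring. The step has a reaction energy of -31.6 kcal/mol in electronic energy between the minima at the two ends of the path at ωB97M-V/def2-TZVP//B3LYP-D3(BJ)/def2-SVP in the gas phase. The same path has a reaction energy of -29.1 kcal/mol in electronic energy between the minima at the two ends of the path at B3LYP-D3(BJ)/def2-SVP in the gas phase.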